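`C[C:1](NCC[CH3:8])=[O:3]`

When a paper quotes the barrier of a step like this one, how far apart do two kinds of energy put it, in which direction, and what margin do I keep on a further step?

The ring of atoms in which the bonds change holds four atoms at the saddle point, C1, O3, H8 and C8, in the step `C[C:1](NCC[CH3:8])=[O:3]>>C[C@:1]1([OH:3])NCC[CH2:8]1`. The class of this step gathers steps that start from one molecule, drawn from two public data sets and recomputed at one level, in each of which, as here, a carbon-carbon bond forms, a hydrogen-oxygen bond forms, a carbon-hydrogen bond breaks and a carbon-oxygen double bond becomes a single bond. In the steps of one class the same bonds change and the same ones share an atom; the members have at most 10 non-hydrogen atoms.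

Let us read the drawing slowly. The reactant, `[CH3:8]CCN[C:1](C)=[O:3]`, is an open-chain amide. C1 is its carbonyl carbon, and it carries a methyl group, the double bond to O3 and the amide nitrogen. That nitrogen bears one hydrogen and a propyl chain. Two methylene groups stand between the nitrogen and C8, the methyl carbon at the end of the chain, and H8 is one of the three hydrogens on C8.

In this step the C8-H8 bond breaks and the O3-H8 bond forms. The new C8-C1 bond forms in the same step, and C1-O3 drops to a single bond. The product, `C[C@@:1]1([OH:3])[CH2:8]CCN1`, has a new ring of five atoms, closed by C8-C1 and containing the nitrogen. C1 now bears the methyl group, the ring nitrogen, C8 and a hydroxyl group made of O3 and the former H8, while C8 is a methylene carbon.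

The two barriers are taken from the minimum at the reactant end of the path; one level serves throughout, B3LYP-D3(BJ)/def2-SVP, for geometries and harmonic frequencies too; free energies are for an ideal gas at 1 atm, 298.15 K; in this class one molecule passes through the saddle point. A Gibbs free energy of activation adds to the electronic barrier the changes in zero-point energy, thermal enthalpy and, times minus the temperature, entropy. This step has an electronic barrier of 82.3 kcal/mol; in free energy it stands at 81.2 kcal/mol: a correction of -1.1 kcal/mol. 96 steps counted for the class: a median correction of -2.3 kcal/mol, four in five between -3.3 kcal/mol and -1.1 kcal/mol; this step's correction lies at the upper end of that range. Taking 2.3 kcal/mol off the electronic barrier of each of these steps gave the one in free energy to within 1.2 kcal/mol in at least four cases in five: the margin to keep. 82.3 kcal/mol less 2.3 kcal/mol leaves 80.0 kcal/mol; computed: 81.2 kcal/mol; the gap, 1.2 kcal/mol, lies inside the margin.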